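`Cl/[CH:9]=[CH:2]\[CH:3]=[CH2:1].O=C(C(F)(F)F)[CH:8]=[CH2:4]`

Two carbon-carbon bonds have to be made: C1-C4 forms and C9-C8 forms. No bond is broken outright. In the diene `Cl/[CH:9]=[CH:2]\[CH:3]=[CH2:1]`, C1-C3 drops to a single bond and C2-C9 drops to a single bond, while C3-C2 rises to a double bond. In the partner `O=C(C(F)(F)F)[CH:8]=[CH2:4]`, C4-C8 drops to a single bond.

What does this make? C9 bears the chlorine and C8 bears the trifluoroacetyl group, and these two carbons become neighbours in the six-membered carbocycle of `O=C([C@H]1CCC=C[C@@H]1Cl)C(F)(F)F`.

What does the saddle point look like? The reacting atoms form a ring of six atoms there, with the diene s-cis and the approach endo. This geometry, like the minima on both sides, was optimised at B3LYP-D3(BJ)/def2-SVP in the gas phase; every other level named below is a single point on those structures.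

How high is the climb, and what is set free afterwards? A convention comes before any energy: energies are given in electronic energy at B3LYP-D3(BJ)/def2-SVP in the gas phase, unless something else is named, and a barrier is counted from the separated molecules. At the geometry's own level the calculation finds a barrier of 8.7 kcal/mol in electronic energy above the separated molecules at B3LYP-D3(BJ)/def2-SVP in the gas phase. Across the whole step it gives a reaction energy of -45.7 kcal/mol in electronic energy between the separate, relaxed molecules of the two sides at B3LYP-D3(BJ)/def2-SVP in the gas phase.

What does the same functional say with the other basis set? The single points yield a barrier of 9.3 kcal/mol in electronic energy above the separated molecules at B3LYP-D3(BJ)/6-31G(d)//B3LYP-D3(BJ)/def2-SVP in the gas phase. Against the starting value, going from B3LYP-D3(BJ)/def2-SVP to B3LYP-D3(BJ)/6-31G(d)//B3LYP-D3(BJ)/def2-SVP, in electronic energy in the gas phase, moves the barrier, counted from the separated molecules, by 0.6 kcal/mol, which counts as about the same. The product side comes with a reaction energy of -46.3 kcal/mol in electronic energy between the separate, relaxed molecules of the two sides at B3LYP-D3(BJ)/6-31G(d)//B3LYP-D3(BJ)/def2-SVP in the gas phase.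

What follows when that basis set is kept and the functional is exchanged? Now the saddle point has a barrier of 13.0 kcal/mol in electronic energy above the separated molecules at M06-2X/6-31G(d)//B3LYP-D3(BJ)/def2-SVP in the gas phase. Here going from B3LYP-D3(BJ)/def2-SVP to M06-2X/6-31G(d)//B3LYP-D3(BJ)/def2-SVP, in electronic energy in the gas phase, raises the barrier, counted from the separated molecules, by 4.2 kcal/mol. For the step as a whole this level returns a reaction energy of -51.5 kcal/mol in electronic energy between the separate, relaxed molecules of the two sides at M06-2X/6-31G(d)//B3LYP-D3(BJ)/def2-SVP in the gas phase.

What remains is the level that differs from the geometry's own in functional and basis set alike. Its answer for the whole step is a reaction energy of -45.8 kcal/mol in electronic energy between the separate, relaxed molecules of the two sides at ωB97X-D/def2-TZVP//B3LYP-D3(BJ)/def2-SVP in the gas phase. For the saddle point it is a barrier of 18.3 kcal/mol in electronic energy above the separated molecules at ωB97X-D/def2-TZVP//B3LYP-D3(BJ)/def2-SVP in the gas phase. Set beside the starting value, going from B3LYP-D3(BJ)/def2-SVP to ωB97X-D/def2-TZVP//B3LYP-D3(BJ)/def2-SVP, in electronic energy in the gas phase, raises the barrier, counted from the separated molecules, by 9.5 kcal/mol.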